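Let us put the step on the board: `c12c(n(CC[CH:2]=[CH2:1])nc1)ncnc2SCc1ccccc1.c1c([C:8]#[N+:3][O-:5])ccc(c1)F>>c1(ccccc1)CSc1ncnc2c1cnn2CC[C@H:2]1[CH2:1][C:8](c2ccc(cc2)F)=[N:3][O:5]1`. C1-C8 and C2-O5 have to form, and nothing on the drawing tells us that any bond is lost outright. C1-C2 drops to a single bond. C8-N3 is drawn as a triple bond on the left and as a double bond on the right. N3-O5 is drawn single on both sides, but we will want its bond order all the same. The reaction is a cycloaddition of a nitrile oxide to a terminal alkene.

Now we look at what sits on the reacting atoms. C1 is a methylene end with two hydrogens. C2 carries one hydrogen and the two-carbon chain that runs to a ring nitrogen of the fused ring system, and that ring system bears the benzylthio group. C8 carries the fluorophenyl ring. In the reactant, N3 bears a formal plus charge and O5 a formal minus charge, and in the product both are neutral. The product carries a five-membered ring.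

That leaves us with several open questions. How close are C1 and C8 at the saddle, and how close are C2 and O5? How far has each bond changed there? Which partner gives up charge? How high is the barrier, and where does the step finish? Behind energies and coordinates stands OrbMol v2, a neural network potential. The potential imitates ωB97M-V with def2-TZVPD. A small network taught on related steps at the potential's target DFT level corrected both geometries and energies.

We begin with the distances. The transition state has 2.18 Å for C1-C8 and 2.28 Å for C2-O5. For comparison, the product has C1-C8 at 1.50 Å at the path's product end and a C2-O5 distance of 1.45 Å in the path's last minimum.

Next we want a measure of how far each bond has changed, and here GFN2-xTB gave both the charges and the Wiberg bond orders. The two new bonds show a C1-C8 bond order of 0.26 at the saddle and a C2-O5 bond order of 0.18. Of the bonds present in the reactants, we read a C1-C2 bond order of 1.69, a C8-N3 bond order of 2.05 and an N3-O5 bond order of 1.39.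

Which partner gives, and which receives? The substrate has given up electron density at the saddle point, and the fluorophenyl nitrile oxide has taken up electron density at the saddle point.

Now we turn to the energy, and for that, counting starts at the separate molecules, in gas-phase electronic energy. How high is the saddle point? The calculation puts the step at a barrier of 4.6 kcal/mol. And for the step as a whole, we have an energy of reaction of -57.1 kcal/mol between the separate, relaxed molecules of both sides. A single starting conformer underlies the barrier.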